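Which bonds have to be made and broken in `O=[N+]([O-])c1ccc([C:4]2([C:9](=O)[N:7]=[N+:5]=[N-:8])CCC2)cc1>>[N:8]#[N:5].O=[N+]([O-])c1ccc([C:4]2([N:7]=[C:9]=O)CCC2)cc1`?

One bond has to be made and two have to be broken: C4-N7 forms, C4-C9 breaks and N7-N5 breaks. As drawn, from left to right, this step is a Curtius rearrangement.

Let us take the left side slowly. It holds a single molecule, an acyl azide, and the place to start reading it is C4. This carbon belongs to a four-membered ring of carbons and has four neighbours: two methylene carbons of that ring, one carbon of a benzene ring, and C9. The benzene ring carries a nitro group para to C4. C9 is a carbonyl carbon, double-bonded to its oxygen and single-bonded to N7. From N7 runs the azide chain: N7 is double-bonded to N5, and N5 is double-bonded to N8, with a formal plus charge on N5 and a formal minus charge on N8.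

The right side holds two molecules. One is dinitrogen, in which N5 and N8 are joined by a triple bond and carry no formal charge. The other is an isocyanate, in which C4 has passed from C9 to N7. N7 now has two neighbours, C4 and C9. C9-N7 rises to a double bond, and C9 keeps its double bond to oxygen, which gives the chain from N7 through C9 to oxygen two double bonds in a row.

Reaction energies are differences between the separate, relaxed molecules of the two sides; electronic energies in the gas phase are used throughout; the two levels differ in how the energy is computed, not in the structures: the geometries are those of B3LYP-D3(BJ)/def2-SVP. This step's reaction energy reads -43.1 kcal/mol at B3LYP-D3(BJ)/def2-SVP and -52.8 kcal/mol at ωB97M-V/def2-TZVP; that is a shift of -9.7 kcal/mol. For this class (224 counted steps), the shift has a median of -9.1 kcal/mol, eight of ten from -9.6 kcal/mol to -8.6 kcal/mol; among those counted, this step lies under that span. For a further step in this class, the reaction energy at ωB97M-V/def2-TZVP is estimated as the one at B3LYP-D3(BJ)/def2-SVP less 9.1 kcal/mol, allowing 0.5 kcal/mol, that span's farthest reach from its median; the margin is on the shift between the two levels alone, not on how accurate either level is. For this step the rule yields -43.1 kcal/mol less 9.1 kcal/mol, that is -52.2 kcal/mol, where ωB97M-V/def2-TZVP gives -52.8 kcal/mol, a gap of 0.6 kcal/mol, outside the margin.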